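I start with the bonds in `FC(F)[N+:3]([BH3-:7])=[CH2:9]>>FC(F)[N:3]([BH2:7])[CH3:9]`: H7-C9 has to form and B7-H7 has to break. The step drawn here, read from left to right, is a hydride shift from boron to carbon in the Lewis adduct of a borane and an imine. The step starts from the Lewis adduct of the borane and the imine, and the B-N bond stays; the saddle point and the path are computed here for that adduct alone, in the gas phase.

Now the drawing, atom by atom. On the left, N3 carries a formal plus charge and B7 a formal minus charge. N3 has three neighbours: B7, C9 and the carbon of the difluoromethyl group. C9 is a methylene end, doubly bonded to N3. B7 holds three hydrogens, and H7 is one of them. On the right, both formal charges are gone. B7 holds two hydrogens and keeps N3 as its neighbour. C9 holds three hydrogens, the former H7 among them, so a methyl group stands on N3. C9-N3 drops to a single bond. The difluoromethyl group stands on N3 on both sides of the arrow. H7 has to travel from B7 to C9, and N3 stands between those two atoms.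

That is all the drawing gives me. The rest has to come from the calculation: a height, a position on the path, and the state of the two bonds along it. I fix my conventions now: unless the sentence names something else, read every energy as electronic energy at B3LYP-D3(BJ)/def2-SVP in the gas phase and every barrier as measured from the minimum at the reactant end of the path. Bond orders are Wiberg bond orders in the IAO basis and charges are IAO charges. The path has a single stage.

I walk the path from the reactant end. The atom to watch is H7, on its way from B7 to C9. Once 1% of the stretch of the path in which the bonds change lies behind, the electronic energy at B3LYP-D3(BJ)/def2-SVP in the gas phase has come to 23.9 kcal/mol above the minimum at the reactant end of the path; H7-C9 measures 2.22 Å (bond order 0.04), B7-H7 measures 1.24 Å (0.91).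

How high is the barrier? The calculation finds a 24.3 kcal/mol barrier in electronic energy above the minimum at the reactant end of the path at B3LYP-D3(BJ)/def2-SVP in the gas phase. Beside it stands a 23.1 kcal/mol barrier in electronic energy above the minimum at the reactant end of the path at ωB97M-V/def2-TZVP//B3LYP-D3(BJ)/def2-SVP in the gas phase.

Where does the transition state lie? 8% of the stretch of the path in which the bonds change lies before the transition state.

How far have H7-C9 and B7-H7 changed at the transition state? The two forming and breaking bonds have made 8% of their change in bond order at the transition state, on average: by that measure (under 40% early, over 60% late) it is early; where it lies on the way, in per cent of the stretch, is another measure.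

What do H7-C9 and B7-H7 measure near the middle of the stretch? Once 49% of the stretch of the path in which the bonds change lies behind, the electronic energy at B3LYP-D3(BJ)/def2-SVP in the gas phase has come to 11.1 kcal/mol above the minimum at the reactant end of the path; H7-C9 measures 1.40 Å (bond order 0.47), B7-H7 measures 1.38 Å (0.42).

I turn to H7 once more, with B7 and C9 on either side of it. Once 98% of that stretch lies behind, the energy has come to -8.1 kcal/mol; H7-C9 measures 1.11 Å (bond order 0.89), B7-H7 measures 2.02 Å (0.04).

The point at 98% of that stretch is not the path's end: its energy stands 30.7 kcal/mol above the minimum at the product end of the path. The calculation gives a reaction energy of -38.8 kcal/mol in electronic energy between the minima at the two ends of the path at B3LYP-D3(BJ)/def2-SVP in the gas phase.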